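In `FC(F)(F)[C:9]#[N+:1][O-:8].COC(=O)[C:6]#[C:3]C(F)(F)F>>COC(=O)[c:6]1[o:8][n:1][c:9](C(F)(F)F)[c:3]1C(F)(F)F`, the bonds to be made are C9-C3 and O8-C6. As drawn, from left to right, this step is a 1,3-dipolar cycloaddition of a nitrile oxide to an alkyne.

The nitrile oxide `[O-:8][N+:1]#[C:9]C(F)(F)F` is a chain of C9, N1 and O8, with a triple bond C9-N1, a formal positive charge on N1 and a formal negative charge on O8. A trifluoromethyl group stands on C9. The alkyne `COC(=O)[C:6]#[C:3]C(F)(F)F` has its triple bond between C3 and C6, and its two ends differ: C3 bears a second trifluoromethyl group and C6 bears the ester group, a methyl ester. The drawing pairs these ends in one way. The carbon end of the nitrile oxide, C9, is joined to C3, the alkyne carbon with the trifluoromethyl group, and the oxygen end, O8, is joined to C6, the alkyne carbon with the ester group.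

The product `COC(=O)[c:6]1[o:8][n:1][c:9](C(F)(F)F)[c:3]1C(F)(F)F` is a single molecule, an isoxazole, whose ring of five atoms runs O8, N1, C9, C3, C6. Neither triple bond breaks outright: with alternating bonds drawn in the ring, C9-N1 and C3-C6 are both double bonds. The formal charges on N1 and O8 are absent from the product. The new bond C9-C3 links the two carbons that bear trifluoromethyl groups, and the new bond O8-C6 places the ring oxygen on the carbon with the ester group.

In this class two molecules become one; energies, geometries and harmonic frequencies alike come from B3LYP-D3(BJ)/def2-SVP, gas phase; each reaction energy is the difference between the separate, relaxed molecules of the two sides: what the product side has, less what the reactant side has. This step's reaction energy is -88.2 kcal/mol in electronic energy and -84.3 kcal/mol with zero-point energy: a correction of +3.9 kcal/mol. Zero-point energy is what vibrations hold even at absolute zero; two molecules end as one, so free motion has turned into further vibrations, and the product side holds more zero-point energy. Leaving the class aside and counting all 22,029 computed steps in which two molecules become one, none larger than 28 non-hydrogen atoms, the middle one of the corrections is +4.5 kcal/mol; four in five stay between +3.4 kcal/mol and +5.6 kcal/mol; for a similar step of a class not counted here: add 4.5 kcal/mol to its electronic reaction energy; margin 1.1 kcal/mol. That count is mostly of cycloadditions, though, and a whole class of any kind can lie outside its margin. Among 231 counted steps of this class the median correction is +4.7 kcal/mol; +3.9 kcal/mol to +5.1 kcal/mol holds four in five; this step lies at the lower end of that range. The reaction energy with zero-point energy of a further step of this class is estimated by its electronic reaction energy plus 4.7 kcal/mol, the margin being 0.8 kcal/mol, as far as that range reaches from the median; both margins are on the correction between the two kinds of energy, neither on the level's own error. On this step the coarser rule gives -83.7 kcal/mol against -84.3 kcal/mol computed: 0.6 kcal/mol apart, inside the coarser rule's margin of 1.1 kcal/mol. The class's rule, worked likewise: -88.2 kcal/mol plus 4.7 kcal/mol gives -83.5 kcal/mol, 0.8 kcal/mol from the computed -84.3 kcal/mol, inside the class's margin of 0.8 kcal/mol; on this step the rule by the count of molecules is the closer of the two.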